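The trimethylsilyl member: `C[Si](C)(C)[C:7]1=[CH:5][CH2:6][CH:3]=[CH:9][CH2:4]1>>C[Si](C)(C)[c:7]1[cH:5][cH:6][cH:3][cH:9][cH:4]1.[H][H]`. The fluoro member: `F[C:7]1=[CH:5][CH2:6][CH:3]=[CH:9][CH2:4]1>>F[c:7]1[cH:5][cH:6][cH:3][cH:9][cH:4]1.[H][H]`. As drawn, from left to right, either reaction is a loss of dihydrogen from a cyclohexa-1,4-diene to an arene.

The single change between the two structures is the group on C7: a trimethylsilyl group in the trimethylsilyl member, a fluorine atom in the fluoro member. Everything else in the drawing is the same. Each reactant is a six-membered carbon ring, and going round it gives C7, C5, C6, C3, C9, C4 and back to C7. The double bonds are drawn at C5-C7 and C3-C9, and C6 and C4 are the two methylene carbons, each standing between those double bonds. The same bonds change in both members. One bond forms, H6-H4, and two break, H6-C6 and C4-H4, so each methylene carbon gives up one hydrogen. C7 carries no bond that forms or breaks as drawn, but it is bonded directly to C4, which puts the changed group next to an atom that loses its bond to H4. C6 lies two bonds from C7, through C5. The bond from C7 to the group stays in place. The products are dihydrogen in both members, plus trimethylsilylbenzene from the trimethylsilyl member and fluorobenzene from the fluoro member.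

No structure is optimised anew in the solvent model: the geometries are the gas-phase ones; at 1.0 kcal/mol or less a gap counts as too close to call; the two barriers have one kind of zero: the reactant at its lowest located minimum; every barrier below is an electronic energy at B3LYP-D3(BJ)/def2-SVP. The trimethylsilyl member comes to a barrier of 44.7 kcal/mol in the gas phase, the fluoro member to one of 50.2 kcal/mol: the two lie 5.5 kcal/mol apart, and the trimethylsilyl member has the lower barrier. In a conductor-like polarizable continuum model of toluene one finds a barrier of 44.5 kcal/mol for the trimethylsilyl member and of 50.1 kcal/mol for the fluoro member: the two lie 5.6 kcal/mol apart, and the trimethylsilyl member has the lower barrier. From the gas phase to the conductor-like model of toluene the trimethylsilyl member's barrier moves by -0.2 kcal/mol and the fluoro member's by -0.1 kcal/mol; the gap between the two, counted as the fluoro member's barrier less the trimethylsilyl member's, changes from +5.5 kcal/mol to +5.6 kcal/mol, by 0.1 kcal/mol. Over 107 counted pairs, made of 71 reactions of this class, by size, the median move is 0.2 kcal/mol for a barrier and 0.1 kcal/mol for a gap, and eight gaps of ten move by 0.1 kcal/mol or less; the order that is called in the gas phase, in 45 pairs, stands in the conductor-like model of toluene in 44, is turned round in none and is too close to call in 1; this pair is among those counted. Turning to a further pair of the class, the gap in the gas phase carries over to the conductor-like model of toluene as it is, within 0.1 kcal/mol in eight cases of ten; a barrier by itself moves by 0.2 kcal/mol in the median, at least twice as far as a gap (0.1 kcal/mol); these numbers leave aside how near the continuum model comes to the truth. For this pair the gap's move is 0.1 kcal/mol: within the 0.1 kcal/mol of eight in ten; the pair's order holds: the trimethylsilyl member has the lower barrier in the gas phase and in the conductor-like model of toluene.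

How often such an estimate holds was counted on some computed cases of the class; for further cases it may hold less often.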